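`CC[S:4]([CH2:1][CH3:3])=[N:8]S(=O)(=O)C(F)(F)F`

The sulfur atom S4 bears two ethyl groups and is drawn with a double bond to the nitrogen atom N8, which carries a trifluoromethylsulfonyl group and no hydrogen. In the ethyl group that reacts, the methylene carbon C1 is the one bonded to S4, and the methyl carbon C3 holds the hydrogen H3 beside two further hydrogens. The reaction as drawn is `CC[S:4]([CH2:1][CH3:3])=[N:8]S(=O)(=O)C(F)(F)F>>[CH2:3]=[CH2:1].CC[S:4][NH:8]S(=O)(=O)C(F)(F)F`. As drawn, from left to right, this step is a syn elimination of a sulfilimine over five centres, the nitrogen taking the beta hydrogen, giving an alkene and a sulfenamide. The left side is one molecule, the sulfilimine `CC[S:4]([CH2:1][CH3:3])=[N:8]S(=O)(=O)C(F)(F)F`. The right side is two molecules: ethene, `[CH2:3]=[CH2:1]`, built from C1 and C3, and the sulfenamide `CC[S:4][NH:8]S(=O)(=O)C(F)(F)F`. One bond is new on the product side: H3-N8 forms, which places H3 on the nitrogen that bears the sulfonyl group. Two bonds are gone: H3-C3 breaks, and C1-S4 breaks, which detaches the two-carbon unit from sulfur. Between the two carbons, C3-C1 rises to a double bond. The sulfur-nitrogen bond is drawn double on the left side and single on the right. S4 holds two carbon atoms on the left side and one on the right. Both reaction energies are taken between the separate, relaxed molecules of the two sides, the reactant side's energy being taken off the product side's; the class is one in which one molecule becomes two; everything here is at B3LYP-D3(BJ)/def2-SVP in the gas phase, the geometries and harmonic frequencies too; free energies are for ideal gases at 298.15 K, each species at 1 atm; the entropy term of a correction is minus that temperature times the change of entropy, so a loss of entropy gives it a plus sign. This step's reaction energy is 5.4 kcal/mol in electronic energy and -8.6 kcal/mol in free energy: a correction of -14.0 kcal/mol. The entropy term alone comes to -11.8 kcal/mol: two molecules move and turn freely where one did, and what was vibration is now free motion; zero-point energy and thermal enthalpy make up the other -2.2 kcal/mol of the correction. Class aside, over 8,900 computed steps in which one molecule becomes two, none larger than 27 non-hydrogen atoms, -15.2 kcal/mol is the median correction, and from -17.1 kcal/mol to -13.4 kcal/mol lie four in five; so the rule by the count of molecules reads, for a step of no known class: its electronic reaction energy less 15.2 kcal/mol, with 1.9 kcal/mol as the margin. The margin is too narrow for some kinds of splitting, though, which take off about 18 kcal/mol. Among 95 counted steps of this class the median correction is -13.7 kcal/mol; -15.0 kcal/mol to -13.3 kcal/mol holds four in five; this step lies inside that range. Knowing the class sharpens the estimate: take 13.7 kcal/mol off the electronic reaction energy of a further step to reach the one in free energy, margin 1.3 kcal/mol, and at least four in five of the counted corrections lie that near the median; a margin here is on the correction alone, not on the reaction energy's own accuracy. For this step the count of molecules alone leads to -9.8 kcal/mol, the calculation to -8.6 kcal/mol: a gap of 1.2 kcal/mol, inside the count's margin of 1.9 kcal/mol. The class's rule, worked likewise: 5.4 kcal/mol less 13.7 kcal/mol gives -8.3 kcal/mol, and that lies 0.3 kcal/mol from the computed -8.6 kcal/mol, inside the class's margin of 1.3 kcal/mol; on this step the class's rule is the closer of the two.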